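The drawn reaction, `C[C:1]1=[CH:7][CH:6]=[C:3]([N+](=O)[O-])[CH2:12][CH2:5]1.[CH:8]#[CH:4]>>C[c:1]1[cH:7][cH:6][c:3]([N+](=O)[O-])[cH:12][cH:5]1.[CH2:8]=[CH2:4]`, has a nitro group on C3 and a methyl group on C1 of a six-membered ring. C12, next to C3, bears H12; C5, next to C1, bears H5; and C12 and C5 are joined to each other.

As drawn, from left to right, this step is a transfer of two hydrogens from a cyclohexadiene to an alkyne, drawn as one step.

Partner A is `C[C:1]1=[CH:7][CH:6]=[C:3]([N+](=O)[O-])[CH2:12][CH2:5]1`, which bears C1, H12, C3, C5, C6, C7, H5 and C12, and partner B is `[CH:8]#[CH:4]`, which bears C4 and C8. Two bonds form, H12-C8 and H5-C4, and two break, H12-C12 and C5-H5. The ring ends as a benzene ring with the same two groups, and the triple bond of partner B ends as a double bond.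

With the nitro group on one side and the methyl group on the other, are the two hydrogens treated alike? How far has each of the four bonds come at the saddle point, and where does that point lie between the two ends of the path?

The optimised saddle point has H12-C8 at 1.49 Å and H5-C4 at 1.49 Å and H12-C12 at 1.25 Å and C5-H5 at 1.27 Å at the transition state. By bond order is meant the Wiberg bond order in the IAO basis, by charge the IAO charge, at B3LYP-D3(BJ)/def2-SVP. On the side of the breaking bonds, the bond order of H12-C12 at the transition state, 0.60, and that of C5-H5, 0.59, are about the same. On the side of the forming bonds, the bond order of H12-C8 at the transition state, 0.32, and that of H5-C4, 0.33, are about the same. Along the path C5-H5 and H12-C12 change together, and along the path H5-C4 and H12-C8 change together. On average the four forming and breaking bonds stand at 35% of their change in bond order at the transition state, and H12-C8, H5-C4, H12-C12 and C5-H5 are about equally far along at the transition state. This is an early transition state, and the path has a single stage.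

Do the two ring carbons that give up their hydrogens differ in charge? The calculation assigns a charge of -0.24 e on C12 at the reactant end of the path and a charge of -0.24 e on C5. At the saddle point, the same two carbons carry a charge of -0.21 e on C12 at the transition state and a charge of -0.21 e on C5.

Which partner gives up charge on the way to that point? Partner A has given up 0.08 e of charge at the transition state, and partner B has taken up 0.08 e of charge at the transition state.

How high is the barrier, and how much does the figure depend on the method? The level is ωB97M-V/def2-TZVP//B3LYP-D3(BJ)/def2-SVP in the gas phase, the energies are given in electronic energy and a barrier is counted from the complex of the two partners, unless something else is named. Level after level on the same structures (the saddle point and the minima on both sides, from B3LYP-D3(BJ)/def2-SVP), the barrier in electronic energy above the complex of the two partners in the gas phase reads 27.0 kcal/mol at B3LYP-D3(BJ)/def2-SVP, 31.2 kcal/mol at B3LYP/6-31G(d), 23.8 kcal/mol at PBE0-D3(BJ)/def2-SVP, 25.7 kcal/mol at PBE0-D3(BJ)/def2-TZVP and 36.0 kcal/mol at ωB97M-V/def2-TZVP.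

Does a continuum medium alter the picture? Going from the gas phase to the SMD (solvation model based on density) continuum model of acetonitrile at B3LYP-D3(BJ)/def2-SVP, in electronic energy, moves the barrier, counted from the complex of the two partners, by 0.1 kcal/mol: the two values count as about the same.

Where does the step end? The path closes with a -46.2 kcal/mol reaction energy at ωB97M-V/def2-TZVP//B3LYP-D3(BJ)/def2-SVP in the gas phase, in electronic energy, between the minima at the two ends of the path.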